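`CC(=O)O/[CH:3]=[CH:8]/[CH:4]=[CH2:9].C1CC1[CH:6]=[S:5]`

Six reacting atoms, C3, C8, C4, C9, C6 and S5, make up the ring of the transition state in `CC(=O)O/[CH:3]=[CH:8]/[CH:4]=[CH2:9].C1CC1[CH:6]=[S:5]>>CC(=O)O[C@@H:3]1[CH:8]=[CH:4][CH2:9][C@H:6](C2CC2)[S:5]1`. As drawn, from left to right, this step is a hetero-Diels-Alder reaction of a diene with a thiocarbonyl compound. C3 carries the acetate oxygen at one end of the diene, and C6 carries the cyclopropyl group on the thiocarbonyl partner. Two bonds form, C9-C6 and C3-S5. In the same step C6-S5 drops to a single bond, C9-C4 drops to a single bond, C8-C3 drops to a single bond, and C4-C8 rises to a double bond. The new six-membered ring therefore holds sulfur as its one heteroatom and one carbon-carbon double bond. The transition state of this path is endo, with the cyclopropyl group as the reference group.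

How high is the saddle point of this step? What becomes of that number when the kind of energy changes, and what when the count begins somewhere else?

The level is ωB97M-V/def2-TZVP//B3LYP-D3(BJ)/def2-SVP in the gas phase, the energies are given in electronic energy and a barrier is counted from the separated molecules, unless something else is named. The calculation gives the step a barrier of 11.5 kcal/mol above the separated molecules, in electronic energy at ωB97M-V/def2-TZVP//B3LYP-D3(BJ)/def2-SVP in the gas phase. With the zero-point energy included, the same saddle point has a barrier of 13.0 kcal/mol above the separated molecules, in electronic energy with zero-point energy at ωB97M-V/def2-TZVP//B3LYP-D3(BJ)/def2-SVP in the gas phase. The enthalpy comes next, with a barrier of 12.4 kcal/mol above the separated molecules, in enthalpy at ωB97M-V/def2-TZVP//B3LYP-D3(BJ)/def2-SVP in the gas phase.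

The activation quantity that comes next is the one that enters the rate constant of transition state theory, the gap between starting state and transition state with thermal motion and disorder counted in.

The harmonic treatment places the step at a barrier of 26.0 kcal/mol above the separated molecules, in free energy (harmonic, 1 atm) at ωB97M-V/def2-TZVP//B3LYP-D3(BJ)/def2-SVP in the gas phase. Treating the low modes after Grimme brings a barrier of 27.0 kcal/mol above the separated molecules, in free energy (low modes after Grimme, 1 atm) at ωB97M-V/def2-TZVP//B3LYP-D3(BJ)/def2-SVP in the gas phase. The change of standard state then leads to a barrier of 25.1 kcal/mol above the separated molecules, in free energy (low modes after Grimme, 1 M) at ωB97M-V/def2-TZVP//B3LYP-D3(BJ)/def2-SVP in the gas phase. In the harmonic treatment the same change of standard state leads to a barrier of 24.1 kcal/mol above the separated molecules, in free energy (harmonic, 1 M) at ωB97M-V/def2-TZVP//B3LYP-D3(BJ)/def2-SVP in the gas phase.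

Every count up to here has begun at the separated molecules. The reactant end of the path, however, is a minimum of its own. Where does a count from that zero place the saddle point? The step then has a barrier of 14.6 kcal/mol above the complex of the two partners, in electronic energy at ωB97M-V/def2-TZVP//B3LYP-D3(BJ)/def2-SVP in the gas phase. The same complex as zero also yields a barrier of 16.9 kcal/mol above the complex of the two partners, in free energy (low modes after Grimme, 1 M) at ωB97M-V/def2-TZVP//B3LYP-D3(BJ)/def2-SVP in the gas phase.

How far apart do the two zeros lie at the level of the geometries? Counted from the complex of the two partners the barrier in electronic energy at B3LYP-D3(BJ)/def2-SVP in the gas phase is 4.7 kcal/mol higher than counted from the separated molecules. Keep basis-set superposition in mind: with a double-zeta basis, partners that sit close use each other's basis functions, so the complex and the saddle point both come out a few kcal/mol too low relative to the separated molecules.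

The path ends at the ring `CC(=O)O[C@@H]1C=CC[C@H](C2CC2)S1`. The step shows a reaction energy of -32.9 kcal/mol between the minima at the two ends of the path, in electronic energy at B3LYP-D3(BJ)/def2-SVP in the gas phase. The step also shows a reaction energy of -37.5 kcal/mol between the minima at the two ends of the path, in electronic energy at ωB97M-V/def2-TZVP//B3LYP-D3(BJ)/def2-SVP in the gas phase.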